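How close can someone get to the barrier and the transition state of this step from the structures alone?

Start with what the forecaster had in front of it. It could see the structures, the bonds that change, the level, the medium and what was asked, and it could see no number of the calculation. This is the step it looked at: `CC(=O)[C:5](C)=[N+:1]=[N-:9].FC(F)[C:6]#[CH:7]>>CC(=O)[C@:5]1(C)[N:1]=[N:9][CH:7]=[C:6]1C(F)F`. The step drawn here, read from left to right, is a 1,3-dipolar cycloaddition of a diazo compound to an alkyne. Partner A is `CC(=O)[C:5](C)=[N+:1]=[N-:9]`, which bears N1, C5 and N9, and partner B is `[CH:7]#[C:6]C(F)F`, which bears C6 and C7.

Read the drawing with me before anything else. In partner A, C5 carries a methyl group and an acetyl group, and it is joined to the chain of N1 and N9. In partner B, C6 carries the difluoromethyl group, and C7 is the terminal carbon of the triple bond, with one hydrogen on it. Two bonds form, C5-C6 and N9-C7. The ring that closes has five atoms: C5, N1, N9, C7 and C6. C5-N1 drops to a single bond, and the triple bond C6-C7 becomes a double bond.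

Now follow the forecaster from those structures. The forecaster reasoned that the acetyl group would pull electron density out of the diazo carbon C5. It expected this to make the dipole sluggish and to raise the barrier. The forecaster reasoned that the difluoromethyl group would make the alkyne electron-poor. It judged that the two partners would be poorly matched electronically. It concluded that the barrier should not be a low one.

For the geometry, the forecaster expected the carbon end of the dipole to lead the attack. It expected C5-C6 to be the more advanced of the new bonds. It thought of the contact between the terminal nitrogen N9 and the terminal alkyne carbon C7 as the weaker one. It expected N9-C7 to be the longer of the two at the transition state. The forecaster concluded that the transition state would lie in the central region between reactant and product.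

Now we can open the calculation, beginning with the climb. Barriers are counted from the separated molecules; unless something else is named they are given in electronic energy, in the gas phase, at ωB97M-V/def2-TZVP//B3LYP-D3(BJ)/def2-SVP. A first figure, from the level used for the geometry, is a barrier of 9.4 kcal/mol in electronic energy above the separated molecules at B3LYP-D3(BJ)/def2-SVP in the gas phase. The calculation then gives a barrier of 13.8 kcal/mol in electronic energy above the separated molecules at ωB97M-V/def2-TZVP//B3LYP-D3(BJ)/def2-SVP in the gas phase. The blind forecast of 21.0 kcal/mol for the barrier in electronic energy above the separated molecules at ωB97M-V/def2-TZVP//B3LYP-D3(BJ)/def2-SVP in the gas phase lies 7.2 kcal/mol over the calculated value. Over the whole step there is a reaction energy in electronic energy between the separate, relaxed molecules of the two sides at ωB97M-V/def2-TZVP//B3LYP-D3(BJ)/def2-SVP in the gas phase that comes to -53.6 kcal/mol.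

What does each partner pay on the way up? The electronic distortion energy of partner A at B3LYP-D3(BJ)/def2-SVP in the gas phase, 19.0 kcal/mol, is larger than that of partner B, 11.2 kcal/mol. Against these costs stands an electronic interaction energy of -20.7 kcal/mol between the two distorted partners at the transition state at B3LYP-D3(BJ)/def2-SVP in the gas phase. The frontier orbitals come next. The gap from the HOMO of partner A to the LUMO of partner B at B3LYP-D3(BJ)/def2-SVP, 6.4 eV, and the gap from the HOMO of partner B to the LUMO of partner A at B3LYP-D3(BJ)/def2-SVP, 6.5 eV, are about the same.

Let us look at the saddle point itself, one new bond at a time. The optimised structure has C5-C6 at 2.29 Å at the transition state. The forecast of 2.25 Å for C5-C6 is 0.04 Å shorter than the calculated value and counts as a hit. The bond to nitrogen comes out with N9-C7 at 2.20 Å. The forecast of 2.45 Å for N9-C7 is 0.25 Å longer than the calculated value. The guess that N9-C7 would be the longer of the two new bonds does not hold: it is the shorter. For scale, the finished ring has C5-C6 at 1.50 Å at the product end of the path and N9-C7 at 1.43 Å.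

One more definition comes in at this point. By bond order is meant the Wiberg bond order in the IAO basis, by charge the IAO charge, at B3LYP-D3(BJ)/def2-SVP. With that in hand, take the two new bonds. The bond order of C5-C6 at the transition state, 0.27, and that of N9-C7, 0.31, are about the same. On average the two forming bonds stand at 28% of their change in bond order at the transition state. Among the bonds of the two partners, the structure shows a C5-N1 bond order of 1.25, a C6-C7 bond order of 2.52 and an N1-N9 bond order of 2.27. Along the path C5-C6 and N9-C7 change together, and the path has a single stage. The blind forecast that the transition state would be central does not hold: the saddle point is early.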